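How high is the barrier of the step `C[C:3](=[CH2:2])[C:5](F)=[CH2:1].Fc1ccc(C[CH:8]=[O:4])cc1>>C[C:3]1=[C:5](F)[CH2:1][C@H:8](Cc2ccc(F)cc2)[O:4][CH2:2]1`, and how does the number change with the kind of energy and the point from which it is counted?

C3 carries a methyl group and C5 a fluorine atom, and both stand inside the chain C1, C5, C3, C2, whose two ends are methylene carbons. C8 is the aldehyde carbon, bonded to O4 and to a benzyl group with a fluorine on its ring. Two bonds form, C1-C8 and C2-O4, and a six-membered ring containing O4 closes. In that ring C5-C3 rises to a double bond, while C1-C5, C3-C2 and C8-O4 drop to single bonds. The step drawn here, read from left to right, is a hetero-Diels-Alder reaction of a diene with a heterodienophile.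

The forecaster reasoned that an aldehyde with no catalyst or acid present would be only a weak partner for the diene. It expected the methyl on C3 and the fluorine on C5 to roughly cancel in their effect on the diene. The forecaster judged that the barrier should exceed that of an all-carbon case with an activated alkene. The forecaster reasoned that trading three pi bonds for two sigma bonds plus a new double bond should release energy. It thought the strong carbonyl pi bond would keep that release below an all-carbon case.

For the numbers, here the level is ωB97M-V/def2-TZVP//B3LYP-D3(BJ)/def2-SVP in the gas phase, energies are told in electronic energy and a barrier is measured from the separated molecules, save where something else is named. The path computed for this step runs through the exo saddle point, though the endo one is lower in energy. The bare electronic energy comes first, and the calculation gives a barrier of 23.9 kcal/mol above the separated molecules, in electronic energy at ωB97M-V/def2-TZVP//B3LYP-D3(BJ)/def2-SVP in the gas phase. The blind forecast of 26.0 kcal/mol for the barrier in electronic energy above the separated molecules at ωB97M-V/def2-TZVP//B3LYP-D3(BJ)/def2-SVP in the gas phase proved 2.1 kcal/mol too high.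

The next kind of energy brings a barrier of 25.6 kcal/mol above the separated molecules, in electronic energy with zero-point energy at ωB97M-V/def2-TZVP//B3LYP-D3(BJ)/def2-SVP in the gas phase. The enthalpy stands at a barrier of 24.9 kcal/mol above the separated molecules, in enthalpy at ωB97M-V/def2-TZVP//B3LYP-D3(BJ)/def2-SVP in the gas phase. Free energy comes next, with a barrier of 39.2 kcal/mol above the separated molecules, in free energy (harmonic, 1 atm) at ωB97M-V/def2-TZVP//B3LYP-D3(BJ)/def2-SVP in the gas phase. Treating the low modes separately yields a barrier of 39.8 kcal/mol above the separated molecules, in free energy (low modes after Grimme, 1 atm) at ωB97M-V/def2-TZVP//B3LYP-D3(BJ)/def2-SVP in the gas phase.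

A standard state names the reference concentration at which every dissolved species is counted, so a free energy carries that choice within it. The molar choice gives a barrier of 37.3 kcal/mol above the separated molecules, in free energy (harmonic, 1 M) at ωB97M-V/def2-TZVP//B3LYP-D3(BJ)/def2-SVP in the gas phase. With the low modes treated separately, the same choice gives a barrier of 37.9 kcal/mol above the separated molecules, in free energy (low modes after Grimme, 1 M) at ωB97M-V/def2-TZVP//B3LYP-D3(BJ)/def2-SVP in the gas phase.

From where is the barrier counted? The two partners can first settle into a complex, and that minimum is a starting point of its own. Counting from it, the computed path has a barrier of 27.8 kcal/mol above the complex of the two partners, in electronic energy at ωB97M-V/def2-TZVP//B3LYP-D3(BJ)/def2-SVP in the gas phase. The free energy from that complex comes to a barrier of 30.5 kcal/mol above the complex of the two partners, in free energy (low modes after Grimme, 1 atm) at ωB97M-V/def2-TZVP//B3LYP-D3(BJ)/def2-SVP in the gas phase. Counted from the complex of the two partners the barrier in electronic energy at B3LYP-D3(BJ)/def2-SVP in the gas phase is 6.8 kcal/mol higher than counted from the separated molecules. The depth of the complex is no sharp number here: in a double-zeta basis close partners borrow each other's basis functions, and that lowers both the complex and the transition state by a few kcal/mol against the separated molecules.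

Where does the step lead? The path ends with a -25.0 kcal/mol reaction energy between the minima at the two ends of the path, in electronic energy at ωB97M-V/def2-TZVP//B3LYP-D3(BJ)/def2-SVP in the gas phase. The geometry level has a -22.8 kcal/mol reaction energy between the minima at the two ends of the path, in electronic energy at B3LYP-D3(BJ)/def2-SVP in the gas phase. The free molecules show a -28.9 kcal/mol reaction energy between the separate, relaxed molecules of the two sides, in electronic energy at ωB97M-V/def2-TZVP//B3LYP-D3(BJ)/def2-SVP in the gas phase. The blind forecast of -20.0 kcal/mol for the reaction energy in electronic energy between the separate, relaxed molecules of the two sides at ωB97M-V/def2-TZVP//B3LYP-D3(BJ)/def2-SVP in the gas phase proved 8.9 kcal/mol too high.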